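The question is which bonds change in the reaction `C[C:7]#[N+:9][O-:4].O=C1CCC[CH:3]=[C:6]1Cl>>C[C:7]1=[N:9][O:4][C@H:3]2CCCC(=O)[C@@:6]12Cl`, and how high its barrier stands from one setting to the next.

Two bonds have to be made, C7-C6 and O4-C3, and none is drawn as broken. C7-N9 drops from a triple to a double bond, and C6-C3 drops to a single bond. N9-O4 is drawn as a single bond on both sides of the arrow.

Now the partners. In `C[C:7]#[N+:9][O-:4]` a methyl group stands on C7, C7 is triply bonded to N9, and N9 carries O4; the drawing puts a formal positive charge on N9 and a formal negative charge on O4. This chain of three atoms is the nitrile oxide, and its two ends are C7 and O4. In `O=C1CCC[CH:3]=[C:6]1Cl` a six-membered ring holds a ketone group. The ring carbon next to the carbonyl carbon is C6, which bears the chlorine, and C6 is double-bonded to C3, which bears one hydrogen. From C3, three methylene groups lead back to the carbonyl carbon.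

The labels pair the ends: C7 joins C6, the carbon with the chlorine, and O4 joins C3, the carbon with the hydrogen. The product `C[C:7]1=[N:9][O:4][C@H:3]2CCCC(=O)[C@@:6]12Cl` has a new ring through C7, N9, O4, C3 and C6, fused to the old ring along C6-C3. In that product C6 carries the chlorine, C7, C3 and the carbonyl carbon, while C3 carries O4, its hydrogen, C6 and a methylene group. At the saddle point the reacting atoms form a ring of five atoms, and C7-C6 and O4-C3 form in the same step.

No structure was relaxed in a solvent: each number there rests on single points at the gas-phase geometries and is set against the gas phase; energies are electronic, at B3LYP-D3(BJ)/def2-SVP, the barrier counted from the complex of the two partners; 0.5 kcal/mol or less counts as about the same. For the step as drawn, the calculation finds a barrier of 17.7 kcal/mol in the gas phase. C3 and C6 stay in the six-membered ring on both sides of the arrow. With the conductor-like model, acetonitrile lowers the barrier by 0.4 kcal/mol; toluene lowers it by 0.2 kcal/mol: both count as about the same as in the gas phase. The chlorine stays on C6 in the product. With SMD, acetonitrile lowers the barrier by 0.2 kcal/mol; toluene raises it by 0.4 kcal/mol: both count as about the same as in the gas phase. For toluene SMD leaves the barrier 0.6 kcal/mol above the conductor-like model's, the larger of the two gaps between the models. The ketone group next to C6 is drawn unchanged on both sides of the arrow. The charges are IAO charges. The labelled atoms are C7, N9 and O4 of the nitrile oxide and the ring carbons C3 and C6, and at them C7-C6 and O4-C3 form, C7-N9 drops to a double bond and C6-C3 drops to a single bond. At the transition state the labelled atoms bear 0.15 e less charge, signs aside, than at the reactant end of the path. Take 100 steps computed alike whose labelled atoms bear over 0.10 e less charge, signs aside, at the transition state: acetonitrile in the conductor-like model lowers the barrier in 31 of them, leaves it about the same in 35 and raises it in 34; this step is among the 35 with about the same barrier; in SMD acetonitrile leaves this step's barrier about the same.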